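`C/[CH:4]=[CH:7]\N.N[CH:5]=O`

Which bonds have to be made and broken among C4, C5, C7 and H5 can be read from the labelled reaction `C/[CH:4]=[CH:7]\N.N[CH:5]=O>>C[CH2:4][CH:7](N)[C:5](N)=O`. The steps classed with this one are steps that start from two molecules, taken from a public data set and computed anew; they share one pattern of bonds with it: a carbon-carbon bond forms, a carbon-hydrogen bond forms, a carbon-hydrogen bond breaks and a carbon-carbon double bond becomes a single bond. The class takes in which changing bonds share an atom and leaves out all else in a structure; in size the members go up to 10 non-hydrogen atoms. One molecule, `C/[CH:4]=[CH:7]\N`, is an enamine: C4 and C7 share the double bond, C4 carries a methyl group and one hydrogen, C7 carries an amino group and one hydrogen, and the methyl and amino groups are drawn cis across that double bond. The other molecule, `N[CH:5]=O`, is formamide: C5 carries H5, a doubly bound oxygen and an amino group. The bond C5-H5 breaks, and H5 passes to C4, where the new bond C4-H5 forms. The new bond C7-C5 joins the formamide carbon to the other end of the double bond, and C7-C4 drops to a single bond in the same step. At the saddle point the reacting atoms C4, C7, C5 and H5 form a ring of four atoms. The product, `C[CH2:4][CH:7](N)[C:5](N)=O`, is an amino amide: C4 now bears the methyl group and two hydrogens, one of them the former H5, and C7 bears the amino group, one hydrogen and the amide group built on C5. Gas phase, electronic energies, barriers from the separated molecules; the geometries come from B3LYP-D3(BJ)/def2-SVP. This step's barrier reads 70.5 kcal/mol at B3LYP-D3(BJ)/def2-SVP and 70.9 kcal/mol at ωB97M-V/def2-TZVP, a move by +0.4 kcal/mol. Among the 86 steps of its class computed alike the median move is +3.6 kcal/mol; between +1.1 kcal/mol and +5.8 kcal/mol lie eight of ten: this step lies under the lower end of that span. For a next step computed alike expect the barrier at ωB97M-V/def2-TZVP within 2.5 kcal/mol of its barrier at B3LYP-D3(BJ)/def2-SVP plus the class's median: it held in eight of ten or more of these steps. Left as it stands, this step's 70.5 kcal/mol at B3LYP-D3(BJ)/def2-SVP lies 0.4 kcal/mol from its barrier at ωB97M-V/def2-TZVP; the sum with the median, 74.1 kcal/mol, is 3.2 kcal/mol off, outside the allowance; for this one step adding the median widens the miss. This step is itself among the 86 steps counted.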